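Let us begin with what sits on the reacting atoms in the drawing: `CC/[CH:2]=[N+:1](/C)[O-:3].CC/[CH:8]=[CH:6]/C=O>>CC[C@@H:2]1[N:1](C)[O:3][C@@H:8](CC)[C@@H:6]1C=O`. On the left, C2 carries an ethyl group and a double bond to N1. N1 carries a methyl group and the formal positive charge, and O3 on N1 carries the formal negative charge. In the other partner, C8 carries an ethyl group and C6 carries the formyl group, with a double bond between C6 and C8. Two bonds form, C2-C6 and O3-C8. C2-N1 drops to a single bond, and C6-C8 drops to a single bond. The product ring has five atoms: C2, N1, O3, C8 and C6. We follow the exo saddle point, with the carbonyl group on C6 s-trans.

As drawn, from left to right, this step is a 1,3-dipolar cycloaddition of a nitrone to an alkene.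

The forecaster reasoned that the aldehyde should make the alkene electron-poor and that such an alkene should pair well with the nitrone. It reasoned that the two ethyl groups should push the barrier above that of unsubstituted partners. The forecaster reasoned that the exchange of two pi bonds for two single bonds should make the step clearly exothermic. It expected the lost conjugation between the alkene and the aldehyde to offset part of that gain.

So how high is the saddle point? We need a convention first: here the level is ωB97M-V/def2-TZVP//B3LYP-D3(BJ)/def2-SVP in the gas phase, energies are told in electronic energy and a barrier is measured from the separated molecules, save where something else is named. With the bare electronic energy, the calculation finds an 11.5 kcal/mol barrier at ωB97M-V/def2-TZVP//B3LYP-D3(BJ)/def2-SVP in the gas phase, in electronic energy, above the separated molecules. As for that height, the blind forecast of 15.5 kcal/mol for the barrier in electronic energy above the separated molecules at ωB97M-V/def2-TZVP//B3LYP-D3(BJ)/def2-SVP in the gas phase proved 4.0 kcal/mol too high.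

Now we walk through the kinds of energy. Zero-point energy brings us to a 13.0 kcal/mol barrier at ωB97M-V/def2-TZVP//B3LYP-D3(BJ)/def2-SVP in the gas phase, in electronic energy with zero-point energy, above the separated molecules. Enthalpy gives a 12.4 kcal/mol barrier at ωB97M-V/def2-TZVP//B3LYP-D3(BJ)/def2-SVP in the gas phase, in enthalpy, above the separated molecules. The next quantity is the one that a rate constant answers to: the reversible work of carrying the system from its starting state to the saddle point at a fixed temperature and pressure. In free energy we arrive at a 26.2 kcal/mol barrier at ωB97M-V/def2-TZVP//B3LYP-D3(BJ)/def2-SVP in the gas phase, in free energy (harmonic, 1 atm), above the separated molecules. Treating the low modes after Grimme gives a 26.8 kcal/mol barrier at ωB97M-V/def2-TZVP//B3LYP-D3(BJ)/def2-SVP in the gas phase, in free energy (low modes after Grimme, 1 atm), above the separated molecules. The standard state is the last thing we change, and the harmonic treatment then gives a 24.3 kcal/mol barrier at ωB97M-V/def2-TZVP//B3LYP-D3(BJ)/def2-SVP in the gas phase, in free energy (harmonic, 1 M), above the separated molecules. With the low modes after Grimme, that same standard state gives a 24.9 kcal/mol barrier at ωB97M-V/def2-TZVP//B3LYP-D3(BJ)/def2-SVP in the gas phase, in free energy (low modes after Grimme, 1 M), above the separated molecules.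

From where do we count? The complex of the two partners offers a second zero, and there we find an 18.6 kcal/mol barrier at ωB97M-V/def2-TZVP//B3LYP-D3(BJ)/def2-SVP in the gas phase, in electronic energy, above the complex of the two partners.

Counted from the complex of the two partners the barrier in electronic energy at B3LYP-D3(BJ)/def2-SVP in the gas phase is 9.0 kcal/mol higher than counted from the separated molecules.

Keep basis-set superposition in mind: with a double-zeta basis, partners that sit close use each other's basis functions, so the complex and the saddle point both come out a few kcal/mol too low relative to the separated molecules.

That complex also serves as the zero for free energy, where we find a 21.2 kcal/mol barrier at ωB97M-V/def2-TZVP//B3LYP-D3(BJ)/def2-SVP in the gas phase, in free energy (low modes after Grimme, 1 M), above the complex of the two partners.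

Where does the step lead? The path shows a -14.7 kcal/mol reaction energy at B3LYP-D3(BJ)/def2-SVP in the gas phase, in electronic energy, between the minima at the two ends of the path. The step has a -21.0 kcal/mol reaction energy at ωB97M-V/def2-TZVP//B3LYP-D3(BJ)/def2-SVP in the gas phase, in electronic energy, between the minima at the two ends of the path. The two sides show a -28.2 kcal/mol reaction energy at ωB97M-V/def2-TZVP//B3LYP-D3(BJ)/def2-SVP in the gas phase, in electronic energy, between the separate, relaxed molecules of the two sides. On the energy of the whole step, the blind forecast of -25.0 kcal/mol for the reaction energy in electronic energy between the separate, relaxed molecules of the two sides at ωB97M-V/def2-TZVP//B3LYP-D3(BJ)/def2-SVP in the gas phase proved 3.2 kcal/mol too high.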